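The forecaster reasoned that the two partners formed a very good polar match. The reaction as drawn is `C1(=O)O[C@@H]2[C@@](C)([C@H]([C@H]([C@H]([C:2]1=[CH2:1])[C@@H]2OC(=O)C)OC([C@@](O)(CC)C)=O)C(C=O)=C)[C@@H]1CO1.[CH2:8][N:3](C)C>>[C@@H]1(OC(=O)[C@@](O)(CC)C)[C@H](C(C=O)=C)[C@]([C@@H]2[C@@H](OC(=O)C)[C@H]1[C:2](C(O2)=O)[CH2:1][CH2:8][N:3](C)C)([C@@H]1CO1)C`. The step is an addition of a carbon radical at the unsubstituted end of an alkene that bears a carbonyl group.

What can be read off the drawing? C8 carries the unpaired electron and is bonded to N3. C1 is the methylene carbon, joined by a double bond to C2, and C2 bears the carbonyl group of a lactone ring. C1-C8 forms, and C1-C2 turns into a single bond. In the product the unpaired electron is drawn on C2.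

How high a barrier should such an addition face? The forecaster reasoned that the nitrogen lone pair would make the radical strongly nucleophilic. It reasoned that the carbonyl group would lower the antibonding orbital of the double bond. The new radical at C2 should gain stabilisation from the ester group and from alkyl substitution. The forecaster argued that a carbon-carbon sigma bond replacing a pi bond would supply a strong driving force. It reasoned that the intrinsic barrier would be small and that the amino group would lower it further. It also reasoned that the partners would gain some attraction on this large substrate and that part of it would be lost at the attack geometry. The barrier should therefore come out somewhat higher.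

How far apart should C1 and C8 stand at the transition state? The forecaster reasoned that the driving force and a favourable charge transfer would give an early transition state. It expected a long forming bond.

Now to the calculation. Behind both geometries and energies stands OrbMol v2 (a neural network potential). The scale is gas-phase electronic energy, from the complex of the two partners.

What does the step give in energy? The addition has a reaction energy of -22.5 kcal/mol, between the path's two minima.

And how high is the climb? The computation shows a barrier of 1.2 kcal/mol. The blind forecast of 5.5 kcal/mol for the barrier was 4.3 kcal/mol too high. The start is one located arrangement of the partners, in one conformer, which need not be the lowest.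

What do the bonds look like in the three structures? The double bond shows C1-C2 of length 1.33 Å at the path's reactant end, C1-C2 at 1.34 Å at the saddle point and C1-C2 at 1.48 Å at the path's end. Beside the radical centre, the bond to nitrogen shows N3-C8 measuring 1.37 Å in the path's first minimum, N3-C8 at 1.35 Å at the transition state and N3-C8 at 1.44 Å at the path's end.

That leaves the new bond. The optimised structures have C1-C8 measuring 1.55 Å at the path's product end and C1-C8 at 2.65 Å in the transition state. The guess of 2.37 Å for C1-C8 came out 0.28 Å too short. The potential imitates ωB97M-V/def2-TZVPD.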